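Let us put the step on the board: `C[C@:6]1(c2ccc(C#N)cc2)[CH:7]=[CH:3][O:8]1>>C/[C:6](c1ccc(C#N)cc1)=[CH:7]/[CH:3]=[O:8]`. O8-C6 breaks, and the ring opens there. C7-C6 rises to a double bond, O8-C3 rises to a double bond, and C3-C7 drops to a single bond. No atom gains a new neighbour: the ring atoms stay linked as a chain, from C6 through C7 and C3 to O8. C6 keeps its methyl group and its para-cyanophenyl group, and C3 keeps its hydrogen.

The step drawn here, read from left to right, is a four-electron ring opening of a 2H-oxete.

That much we can read from the drawing. What the drawing leaves open is the height of the saddle point between these two structures. How high is it? From which point do we count it? What happens to that number when the geometries stay and the level changes? And where does the step end?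

Let us fix our terms: the level is ωB97M-V/def2-TZVP//B3LYP-D3(BJ)/def2-SVP in the gas phase and the energies are given in electronic energy, unless something else is named; a barrier is counted from the reactant at its lowest located minimum. Over the saddle point of this ring opening, the calculation finds a 26.8 kcal/mol barrier in electronic energy above the reactant at its lowest located minimum at ωB97M-V/def2-TZVP//B3LYP-D3(BJ)/def2-SVP in the gas phase.

Now the starting point of that count. We have one molecule on the left of the arrow, with no second partner and no complex to count from. The path has a minimum of its own at its reactant end, and we write that zero beside the other one. Counted that way, the step has a 26.8 kcal/mol barrier in electronic energy above the minimum at the reactant end of the path at ωB97M-V/def2-TZVP//B3LYP-D3(BJ)/def2-SVP in the gas phase.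

Next comes the level of theory, with the structures left alone. Keeping the structures of the saddle point and of the minima on both sides as B3LYP-D3(BJ)/def2-SVP gave them, the barrier in electronic energy above the reactant at its lowest located minimum in the gas phase is 22.2 kcal/mol at B3LYP-D3(BJ)/def2-SVP, 31.0 kcal/mol at M06-2X/6-31G(d), 26.4 kcal/mol at PBE0-D3(BJ)/def2-SVP, 26.4 kcal/mol at ωB97X-D/def2-TZVP and 26.8 kcal/mol at ωB97M-V/def2-TZVP. We now take these against the level that gave the geometries, one line on the board for each comparison. On the opening line, going from B3LYP-D3(BJ)/def2-SVP to M06-2X/6-31G(d)//B3LYP-D3(BJ)/def2-SVP, in electronic energy in the gas phase, raises the barrier, counted from the reactant at its lowest located minimum, by 8.9 kcal/mol. On the second line, going from B3LYP-D3(BJ)/def2-SVP to PBE0-D3(BJ)/def2-SVP//B3LYP-D3(BJ)/def2-SVP, in electronic energy in the gas phase, raises the barrier, counted from the reactant at its lowest located minimum, by 4.2 kcal/mol. On the third line, going from B3LYP-D3(BJ)/def2-SVP to ωB97X-D/def2-TZVP//B3LYP-D3(BJ)/def2-SVP, in electronic energy in the gas phase, raises the barrier, counted from the reactant at its lowest located minimum, by 4.2 kcal/mol.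

Where, then, does the step lead? The ring opening has a reaction energy of -20.6 kcal/mol in electronic energy between the minima at the two ends of the path at ωB97M-V/def2-TZVP//B3LYP-D3(BJ)/def2-SVP in the gas phase. The same path has a reaction energy of -25.8 kcal/mol in electronic energy between the minima at the two ends of the path at B3LYP-D3(BJ)/def2-SVP in the gas phase.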